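`N#C[C:4]1=[CH:2][CH:3]=[CH:7]C1.N#C[C:9]#[CH:6]`

Two bonds have to be made: C4-C9 forms and C7-C6 forms, joining the ends of the diene unit of `N#C[C:4]1=[CH:2][CH:3]=[CH:7]C1` to the two alkyne carbons of `N#C[C:9]#[CH:6]`. Within the ring of the diene, C4-C2 drops to a single bond and C3-C7 drops to a single bond, while C2-C3 rises to a double bond. In the alkyne, the triple bond C9-C6 drops to a double bond. C4 carries a cyano group and C9 carries a cyano group, and in the product `N#C[C@:4]12C[C@H:7]([CH:3]=[CH:2]1)[CH:6]=[C:9]2C#N` these two substituted carbons are neighbours. At the transition state the reacting atoms C4, C2, C3, C7, C6 and C9 form a ring of six atoms.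

How high does this saddle point lie, and above what? One geometry can be given several barriers, each correct for its own convention, and the convention has to be named at the outset: what follows is electronic energy at ωB97M-V/def2-TZVP on geometries from B3LYP-D3(BJ)/def2-SVP in the gas phase wherever nothing else is named, with each barrier counted from the separated molecules. On that footing the calculation gives a barrier of 20.4 kcal/mol in electronic energy above the separated molecules at ωB97M-V/def2-TZVP//B3LYP-D3(BJ)/def2-SVP in the gas phase.

The starting point of the count is the next thing to vary. From which other point can the climb of two partners be counted? For the same saddle point the computed energies yield a barrier of 25.1 kcal/mol in electronic energy above the complex of the two partners at ωB97M-V/def2-TZVP//B3LYP-D3(BJ)/def2-SVP in the gas phase. How far apart do the two zeros lie at the level of the geometries? The optimised structures answer that counted from the complex of the two partners the barrier in electronic energy at B3LYP-D3(BJ)/def2-SVP in the gas phase is 6.0 kcal/mol higher than counted from the separated molecules. One caution: in a basis of this size each partner borrows the other's basis functions once the two are close, which lowers the complex and the transition state by a few kcal/mol against the separated molecules (basis-set superposition).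

What do other levels give on the same geometries? Side by side, the barrier in electronic energy above the separated molecules in the gas phase, always with the saddle point and the minima on both sides as optimised at B3LYP-D3(BJ)/def2-SVP, comes to 13.5 kcal/mol at B3LYP-D3(BJ)/def2-SVP, 12.2 kcal/mol at B3LYP-D3(BJ)/6-31G(d), 20.0 kcal/mol at ωB97X-D/6-311+G(d,p) and 20.4 kcal/mol at ωB97M-V/def2-TZVP. As shifts against the level of the geometries, set against B3LYP-D3(BJ)/def2-SVP, B3LYP-D3(BJ)/6-31G(d)//B3LYP-D3(BJ)/def2-SVP lowers the barrier, counted from the separated molecules, by 1.4 kcal/mol, both in electronic energy in the gas phase. In the other direction, set against B3LYP-D3(BJ)/def2-SVP, ωB97X-D/6-311+G(d,p)//B3LYP-D3(BJ)/def2-SVP raises the barrier, counted from the separated molecules, by 6.5 kcal/mol, both in electronic energy in the gas phase.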